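Can you walk me through what happens when this terminal alkyne meets boron trichloride, and how high its barrier comes out?

Begin with the groups on the reacting atoms, which you can read straight off the drawing: `FC(F)(F)c1ccc([C:5]#[CH:7])cc1.Cl[B:8](Cl)[Cl:4]>>FC(F)(F)c1ccc(/[C:5](=[CH:7]/[Cl:4])[B:8](Cl)Cl)cc1`. The step drawn here, read from left to right, is a haloboration of an alkyne, boron and the halogen adding to one side over four centres.

The alkyne partner is a benzene ring with two substituents para to each other, a trifluoromethyl group and an ethynyl group. Within the ethynyl group, C5 is the inner carbon: it is bonded to the ring, and to C7 by the triple bond. C7 is the terminal carbon and carries one hydrogen. The other molecule is boron trichloride, in which B8 carries three chlorine atoms and nothing else; Cl4 is one of those three.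

Now the bonds, of which two form and one breaks. C5-B8 forms, which joins boron to the carbon that bears the ring. C7-Cl4 forms, which puts the chlorine on the terminal carbon. B8-Cl4 breaks, which takes that same chlorine off boron. The triple bond C5-C7 becomes a double bond. In the product, C5 bears the aryl ring and a dichloroboryl group, and C7 bears Cl4 and its hydrogen. As drawn, B8 and Cl4 stand cis across the new double bond, with the ring trans to Cl4.

Both barriers are electronic energies in the gas phase, counted from the separated molecules, on geometries from B3LYP-D3(BJ)/def2-SVP. The barrier of this step: 25.7 kcal/mol at B3LYP/def2-SVP; 16.7 kcal/mol at B3LYP-D3(BJ)/def2-SVP; the move, -9.0 kcal/mol. That move has a median of -8.0 kcal/mol in its class (53 steps computed alike) and runs from -10.4 kcal/mol to -6.1 kcal/mol in eight of ten: this step lies inside that span. For a next step computed alike expect the barrier at B3LYP-D3(BJ)/def2-SVP within 2.4 kcal/mol of its barrier at B3LYP/def2-SVP plus the class's median: eight of ten or more of the counted steps lay inside. Left as it stands, this step's 25.7 kcal/mol at B3LYP/def2-SVP lies 9.0 kcal/mol from its barrier at B3LYP-D3(BJ)/def2-SVP; the class's median added gives a sum of 17.7 kcal/mol, 1.0 kcal/mol away: within the allowance. The 53 steps counted include this step.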